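Which of the two new carbon-carbon bonds is the shorter at the saddle point? The step as drawn: `[C@@H]1(O)C[C@H](/[CH:1]=[CH:5]/C(=O)Nc2ccc(F)cc2)C[C@@H]1O.[CH:6]1=[CH:3][CH:8]=[CH:7]C1.c1(c(Nc2ccccc2)c(Nc2ccccc2)c1=O)=O>>[CH:8]1=[CH:3][C@@H:6]2[C@H:5]([C@H:1]([C@@H]3C[C@@H]([C@H](O)C3)O)[C@H:7]1C2)C(Nc1ccc(cc1)F)=O.N(c1ccccc1)c1c(c(c1Nc1ccccc1)=O)=O`

The drawing shows a Diels-Alder reaction of an unsaturated carbonyl compound with a squaramide beside it.

Reading the structures: two bonds form, C1-C7 and C5-C6. C5-C1, C7-C8 and C3-C6 each drop to a single bond, and C8-C3 becomes a double bond. In the product, the methylene group of the cyclopentadiene bridges C7 and C6.

Now the groups on the reacting atoms. C5 bears the amide carbonyl, with a fluorophenyl ring on the nitrogen. C1 bears a cyclopentane ring with two hydroxyl groups. C7, C8, C3 and C6 each carry one hydrogen. The diphenylsquaramide appears unchanged on both sides: a four-membered ring with two carbonyl groups and two phenylamino groups, and none of its atoms bears a label.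

A note for later: Wiberg bond orders were taken from GFN2-xTB.

The two alkene carbons carry different groups. How far apart are the atoms of each new bond at the saddle point, and what bond order has each reached? What do the alkene and diene bonds look like in that same structure? The source of both energies and geometries is the neural network potential OrbMol v2. The potential was built to copy ωB97M-V/def2-TZVPD. Geometries and energies both carry a correction from a small network taught on similar steps at the potential's target DFT level.

In the computed geometry, C5-C6 at the transition state, 2.29 Å, is longer than C1-C7, 2.19 Å. The two forming bonds show a C1-C7 bond order of 0.32 at the saddle and a C5-C6 bond order of 0.26. The alkene bond of the substrate shows a C5-C1 bond order of 1.50. Around the diene, the computation yields a C7-C8 bond order of 1.48, a C3-C6 bond order of 1.51 and a C8-C3 bond order of 1.37. For scale, the new bonds come out as C1-C7 at 1.56 Å at the end of the path and C5-C6 at 1.56 Å at the product end of the path.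

How high is the climb, and where does the step finish? Note on the energies: barriers are counted from the minimum at the start of the path, as gas-phase electronic energy; in that minimum the molecules lie together as a single complex. The step has a barrier that comes to 20.2 kcal/mol. On the other side of the transition state comes a -27.6 kcal/mol reaction energy between the two end minima, the products lying together as one complex. The barrier starts from one arrangement and conformer of the partners, and a lower one is not ruled out. The drawing leaves out a hydrogen bond from a hydrogen on nitrogen of the diphenylsquaramide to a carbonyl oxygen (two bonds from C5), present at all three points. Not drawn is a hydrogen bond at all three points, from another hydrogen on nitrogen of the diphenylsquaramide to a carbonyl oxygen (two bonds from C5). The carbonyl group on the alkene lies away from the diene (exo), and the other approach is not told here.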